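The bonds to make stand in this drawing, `Brc1ccc([C:4]([CH:9]=[C:8]=[O:6])=[O:5])cc1.C[C:10]#[C:3]C>>C[c:10]1[o:5][c:4](-c2ccc(Br)cc2)[cH:9][c:8](=[O:6])[c:3]1C`: O5-C10 and C8-C3 form, and no bond breaks outright. The product carries a six-membered ring. Writing that ring with localised bonds, we see that O5-C4 drops to a single bond, C9-C8 drops to a single bond, C3-C10 drops to a double bond, and C4-C9 rises to a double bond. As drawn, from left to right, this step is a [4+2] cycloaddition of an alpha-oxoketene with an alkyne to a 4H-pyran-4-one.

So we have a saddle point between the complex of the two partners and this ring, and our questions begin there. How high is it? One saddle point carries several numbers, all correct, so which number do we mean when we say "the barrier"? How far does that number move when we change the kind of energy, and how far when we keep the geometries and change the method?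

We need a convention before we can quote anything. What follows is electronic energy at ωB97M-V/def2-TZVP on geometries from B3LYP-D3(BJ)/def2-SVP in the gas phase wherever nothing else is named, with each barrier counted from the complex of the two partners. The calculation gives us a barrier in electronic energy above the complex of the two partners at ωB97M-V/def2-TZVP//B3LYP-D3(BJ)/def2-SVP in the gas phase that comes to 26.7 kcal/mol.

Now we walk through the kinds of energy, one at a time. The first stop is a barrier in electronic energy with zero-point energy above the complex of the two partners at ωB97M-V/def2-TZVP//B3LYP-D3(BJ)/def2-SVP in the gas phase that comes to 27.1 kcal/mol. Going from electronic energy to electronic energy with zero-point energy at B3LYP-D3(BJ)/def2-SVP in the gas phase moves the barrier, counted from the complex of the two partners, by 0.4 kcal/mol, which counts as about the same.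

What we want next is the heat taken up at constant pressure in passing from the starting state to the saddle point. For our saddle point we write down a barrier in enthalpy above the complex of the two partners at ωB97M-V/def2-TZVP//B3LYP-D3(BJ)/def2-SVP in the gas phase that comes to 25.9 kcal/mol. Going from electronic energy to enthalpy at B3LYP-D3(BJ)/def2-SVP in the gas phase moves the barrier, counted from the complex of the two partners, by 0.8 kcal/mol, which counts as about the same.

Free energy comes next on the board. The saddle point now stands at a barrier in free energy (harmonic, 1 atm) above the complex of the two partners at ωB97M-V/def2-TZVP//B3LYP-D3(BJ)/def2-SVP in the gas phase that comes to 29.5 kcal/mol. Changing the standard state, we write a barrier in free energy (harmonic, 1 M) above the complex of the two partners at ωB97M-V/def2-TZVP//B3LYP-D3(BJ)/def2-SVP in the gas phase that comes to 29.5 kcal/mol. The low modes then get their own treatment, and we have a barrier in free energy (low modes after Grimme, 1 atm) above the complex of the two partners at ωB97M-V/def2-TZVP//B3LYP-D3(BJ)/def2-SVP in the gas phase that comes to 28.6 kcal/mol. With the standard state changed once again, we have a barrier in free energy (low modes after Grimme, 1 M) above the complex of the two partners at ωB97M-V/def2-TZVP//B3LYP-D3(BJ)/def2-SVP in the gas phase that comes to 28.6 kcal/mol. On the geometry's own level, going from electronic energy to free energy (harmonic, 1 atm) at B3LYP-D3(BJ)/def2-SVP in the gas phase raises the barrier, counted from the complex of the two partners, by 2.8 kcal/mol, and going from electronic energy to free energy (low modes after Grimme, 1 atm) at B3LYP-D3(BJ)/def2-SVP in the gas phase raises the barrier, counted from the complex of the two partners, by 1.9 kcal/mol.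

Let us hold the structures still and turn to the method. Keeping the structures of the saddle point and of the minima on both sides as B3LYP-D3(BJ)/def2-SVP gave them, the barrier in electronic energy above the complex of the two partners in the gas phase is 20.8 kcal/mol at B3LYP-D3(BJ)/def2-SVP, 22.8 kcal/mol at B3LYP-D3(BJ)/def2-TZVP, 27.7 kcal/mol at M06-2X/def2-TZVP, 19.1 kcal/mol at PBE0-D3(BJ)/def2-SVP and 26.7 kcal/mol at ωB97M-V/def2-TZVP. Taking each against the geometry's own level, in electronic energy in the gas phase, the change from B3LYP-D3(BJ)/def2-SVP to B3LYP-D3(BJ)/def2-TZVP//B3LYP-D3(BJ)/def2-SVP raises the barrier, counted from the complex of the two partners, by 2.0 kcal/mol. On the same comparison, in electronic energy in the gas phase, the change from B3LYP-D3(BJ)/def2-SVP to M06-2X/def2-TZVP//B3LYP-D3(BJ)/def2-SVP raises the barrier, counted from the complex of the two partners, by 6.9 kcal/mol. The last entry on our board is this: in electronic energy in the gas phase, the change from B3LYP-D3(BJ)/def2-SVP to PBE0-D3(BJ)/def2-SVP//B3LYP-D3(BJ)/def2-SVP lowers the barrier, counted from the complex of the two partners, by 1.7 kcal/mol.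

Where does the step lead? The step has a reaction energy in electronic energy between the minima at the two ends of the path at ωB97M-V/def2-TZVP//B3LYP-D3(BJ)/def2-SVP in the gas phase that comes to -49.2 kcal/mol. It also has a reaction energy in electronic energy between the minima at the two ends of the path at B3LYP-D3(BJ)/def2-SVP in the gas phase that comes to -53.4 kcal/mol.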